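Two drawings to keep in view: `C[C:10](C)([N:9]=O)[CH:7](N)[CH3:11]>>C[C:10](C)=[CH:7]N.O=[N:9][CH3:11]` and `O=[CH:8][CH2:4]O.N/[CH:3]=[CH:2]/N>>N[C@H:3]([CH:8]=O)[C@H:2](N)[CH2:4]O`. From here on these are the first reaction and the second reaction, as they stand. They share no molecule.

The first reaction starts from one molecule, with a nitroso group and an amino group on neighbouring carbon atoms. C10 carries two methyl groups, the nitroso nitrogen N9 and C7, and it holds no hydrogen. C7 carries the amino group, one hydrogen and the methyl carbon C11. Four bonds change in the first reaction. C11-N9 forms. C7-C11 breaks. C10-N9 breaks. C10-C7 rises to a double bond. On the left of the arrow C7 holds C11 and C10 holds N9; on the right N9 holds C11, and C10 and C7 are joined by a double bond. The methyl carbon C11 has changed partners, from carbon to nitrogen, and the nitroso group has parted from C10. All four changes belong to the same step, and the reacting atoms form a ring of four atoms at the transition state: C10, N9, C11 and C7. The amino group stays on C7, the oxygen stays on N9, and the two methyl groups stay on C10; none of their bonds appears among the changes. At the end there are two molecules where there was one. One is `C[C:10](C)=[CH:7]N`, with the double bond between C10 and C7, the amino group and a hydrogen on C7, and the two methyl groups on C10. The other is `O=[N:9][CH3:11]`, the nitroso group with C11 now on N9.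

All barriers here stand at ωB97M-V/def2-TZVP on geometries from B3LYP-D3(BJ)/def2-SVP in the gas phase; the first reaction's barriers are counted from the minimum at the reactant end of the path, the second's from the separated molecules. Zero-point and thermal terms come from a frequency calculation at B3LYP-D3(BJ)/def2-SVP, at 298.15 K. The species going in to the first reaction is `C[C:10](C)([N:9]=O)[CH:7](N)[CH3:11]`, and the ring of C10, N9, C11 and C7 stands between it and the two products. The barrier of the first reaction, kind by kind, in kcal/mol: 64.7 (electronic energy), 62.2 (with zero-point energy), 62.1 (enthalpy), 62.9 (free energy, harmonic, 1 atm), 62.6 (free energy, low modes after Grimme, 1 M).

The second reaction takes two molecules. One is `O=[CH:8][CH2:4]O`, a two-carbon aldehyde: C8 is the aldehyde carbon, with its oxygen and one hydrogen, and C4 is a methylene carbon bearing a hydroxyl group. The other is `N/[CH:3]=[CH:2]/N`, with C2 double-bonded to C3, one amino group and one hydrogen on each, and the two amino groups drawn trans. Four bonds change in the second reaction too. C4-C2 forms. C8-C3 forms. C4-C8 breaks. C2-C3 drops to a single bond. On the left of the arrow C4 and C8 are neighbours in one molecule, and C2 and C3 are neighbours in the other. On the right C2 is bonded to C4 and C3 is bonded to C8, and C2 and C3 are still neighbours. The pair C2 and C3 has been slotted in between C4 and C8. The reacting atoms form a ring of four atoms at the transition state: C4, C2, C3 and C8. At the end there is one molecule, `N[C@H:3]([CH:8]=O)[C@H:2](N)[CH2:4]O`, an open chain: C4 is bonded to C2, C2 to C3, and C3 to C8. C4 ends the chain with its hydroxyl group, C8 ends it with the aldehyde group, and C2 and C3 each hold an amino group and a hydrogen. Both C2 and C3 are drawn as stereocentres in the product. For the second reaction, in kcal/mol: 49.9 in electronic energy, 51.0 with zero-point energy, 50.4 as an enthalpy, 62.6 as a free energy (harmonic, 1 atm), 61.1 as a free energy (low modes after Grimme, 1 M).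

On the left of each arrow stands one species in the first reaction and a pair of molecules in the second. From 1 atm to 1 M: the second reaction's free-energy barrier, in which two molecules become one saddle point, falls by 1.9 kcal/mol at 298.15 K (RT ln 24.46); the first reaction's, in which one species goes in, stays as it is. Apart from the standard state, the last step moves the first reaction's barrier by about -0.4 and the second's by about +0.5 kcal/mol: the low modes' treatment after Grimme.

Reading across both arrows, two molecules go into the second reaction, one into the first reaction; in neither is a hydrogen among the atoms whose bonds form or break. Drawn side by side, the two have other things in common. Each changes four bonds, and each has a ring of four reacting atoms at its transition state. Each bears amino groups that stay where they are, and each keeps its oxygens on the atoms that held them at the start. Much else reads differently. The first reaction forms one bond and breaks two; the second forms two and breaks one. In the first a carbon-carbon link ends double, in the second a carbon-carbon double bond ends single. The first ring holds a nitrogen among its atoms, the second ring is all carbon. The first arrow ends on two molecules, the second on one.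

With one molecule splitting in the first reaction and two molecules joining in the second, in electronic energy the first reaction's barrier is the higher by 14.8 kcal/mol, in free energy (low modes after Grimme, 1 M) by 1.5 kcal/mol: the gap has shrunk by 13.3 kcal/mol. The two drawings share the ring of four reacting atoms, and one arrow opens a molecule into two while the other closes two into one. Zero-point energy changes the first reaction's barrier less the second's by -3.6, the step to enthalpy by +0.5, the step to free energy by -11.4 and the last step by +1.2 kcal/mol: -13.3 kcal/mol in all, from +14.8 kcal/mol in electronic energy to +1.5 kcal/mol in free energy (low modes after Grimme, 1 M); a plus raises the first reaction's barrier against the second's. The largest of the four parts is that of the step to free energy; the parts of the step to free energy and of the last step have opposite signs. Back at the nitroso molecule that comes apart and the aldehyde and diamino pair that join, going from enthalpy to free energy (harmonic, 1 atm) moves the second reaction's barrier by +12.2 and the first reaction's by +0.8 kcal/mol: the second reaction's step is the higher by 11.4 kcal/mol. One molecule goes in on the left of the first arrow, and it is still one structure at its saddle point. The first reaction: translation 0.0, rotation 0.0, vibrations +0.8 kcal/mol: together the step of +0.8 kcal/mol from enthalpy to free energy (harmonic, 1 atm). Two molecules go in on the left of the second arrow, and they are one structure at the saddle point, with C4-C2 and C8-C3 forming there. The second reaction: translation +10.7, rotation +5.3, vibrations -3.8 kcal/mol: together the step of +12.2 kcal/mol from enthalpy to free energy (harmonic, 1 atm). Placing the split molecule and the joined pair next to each other, of the two steps from enthalpy to free energy, the motion of whole molecules (translation and rotation) gives +16.0 in the second reaction and 0.0 kcal/mol in the first reaction: in the second reaction the vibrations give back a part of what the lost motion costs. In our pair, with the second reaction joining two molecules, the step from enthalpy to free energy is the higher for the reaction from two molecules, as in 100 of 100 pairs of this kind. Where two molecules must meet, the saddle point has less freedom of motion than the separate molecules; the entropy lost, times the temperature, adds to the free-energy barrier. Reading each arrow on its own once more, the largest single step in size is the step from electronic energy to electronic energy with zero-point energy in the first reaction, -2.5 kcal/mol, and the step from enthalpy to free energy (harmonic, 1 atm) in the second, +12.2 kcal/mol.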